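Question: for the step `C[C:2](=[CH2:4])[C:7](F)=[CH2:3].Fc1cc(F)cc([CH:1]=[O:5])c1>>C[C:2]1=[C:7](F)[CH2:3][C@@H:1](c2cc(F)cc(F)c2)[O:5][CH2:4]1`, how high is the barrier, how long are the two forming bonds at the transition state, and what kind of transition state is it?

The forecaster reasoned that the carbonyl carbon C1 would be the electrophilic center and that the two ring fluorines would make it more so. The step drawn here, read from left to right, is a hetero-Diels-Alder reaction of a diene with a heterodienophile. Partner A is `[CH2:4]=[C:2](C)[C:7](=[CH2:3])F`, which bears C2, C3, C4 and C7, and partner B is `[O:5]=[CH:1]c1cc(F)cc(F)c1`, which bears C1 and O5.

The drawing gives the connections. C3 and C4 are the two methylene ends of partner A. C3 is joined to C7, which bears the fluorine, and C4 is joined to C2, which bears the methyl group. In partner B, C1 carries the aryl ring and is double-bonded to O5. Two bonds form, C3-C1 and C4-O5, and they close a ring of six atoms. C1-O5, C3-C7 and C2-C4 each drop to a single bond, and C7-C2 rises to a double bond.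

The forecaster reasoned that the methyl group on C2 would push density toward C4. It thought that the fluorine on C7 would donate through its lone pairs toward C3. Both diene ends should then be nucleophilic. The forecaster judged the carbonyl carbon to be a far better acceptor than the carbonyl oxygen. It expected C3-C1 to be well advanced at the transition state. It expected C4-O5 to lag considerably, since the oxygen should be the less electrophilic end and the less willing to give up its double-bond character early. The forecaster argued that an aldehyde without a Lewis acid would be a sluggish partner. The two ring fluorines should ease the climb compared with a plain aromatic aldehyde. The forecaster concluded that one advanced bond and one loosely formed bond would mean intermediate progress and a central transition state.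

Now the calculation. The optimised saddle point has C3-C1 measuring 2.08 Å at the transition state; the forecast of 2.05 Å for C3-C1 came out 0.03 Å too short, which counts as a hit. At the oxygen end it has C4-O5 measuring 1.97 Å; the forecast of 2.45 Å for C4-O5 came out 0.48 Å too long. The product carries C3-C1 measuring 1.54 Å at the product end of the path and C4-O5 measuring 1.41 Å.

The bonding at the saddle point is the next matter. For this, charges are IAO charges and bond orders are Wiberg bond orders in the IAO basis, at B3LYP-D3(BJ)/def2-SVP. The computed structure carries C3-C1 with a bond order of 0.46 at the transition state and C4-O5 with a bond order of 0.39. Within the diene frame it carries C7-C2 with a bond order of 1.35, C3-C7 with a bond order of 1.37 and C2-C4 with a bond order of 1.42. The carbonyl bond of partner B stands as C1-O5 with a bond order of 1.40. In the calculation the path runs in one stage, and along the path C3-C1 and C4-O5 change together. C3-C1 has made 48% of its change in bond order at the transition state, and C4-O5 has made 40% of its change in bond order. The two forming bonds have made 44% of their change in bond order on average. The blind forecast that the transition state would be central holds: the saddle point is central.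

The frontier orbitals of the two partners come next. Of the two possible pairings, the gap from the HOMO of partner A to the LUMO of partner B at B3LYP-D3(BJ)/def2-SVP, 4.2 eV, is smaller than the gap from the HOMO of partner B to the LUMO of partner A at B3LYP-D3(BJ)/def2-SVP, 6.5 eV. Charge is the quantity to read beside them. Partner A has given up 0.24 e of charge at the transition state, and partner B has taken up 0.24 e of charge at the transition state.

Energies remain. For them, here the level is ωB97M-V/def2-TZVP//B3LYP-D3(BJ)/def2-SVP in the gas phase, energies are told in electronic energy and a barrier is measured from the separated molecules, save where something else is named. The path computed for this step runs through the exo saddle point. Over the whole step the computed result is a -26.0 kcal/mol reaction energy at ωB97M-V/def2-TZVP//B3LYP-D3(BJ)/def2-SVP in the gas phase, in electronic energy, between the separate, relaxed molecules of the two sides. How is the climb to the saddle point built? The 27.9 kcal/mol of electronic energy to distort partner A, the 13.1 kcal/mol of electronic energy to distort partner B and the electronic interaction energy of -21.0 kcal/mol between them add up to the barrier of 20.0 kcal/mol in electronic energy above the separated molecules at B3LYP-D3(BJ)/def2-SVP in the gas phase. The last question is the height of that climb. The barrier in electronic energy above the separated molecules in the gas phase, always with the saddle point and the minima on both sides as optimised at B3LYP-D3(BJ)/def2-SVP, comes to 20.0 kcal/mol at B3LYP-D3(BJ)/def2-SVP, 25.4 kcal/mol at M06-2X/def2-TZVP, 24.9 kcal/mol at ωB97X-D/6-311+G(d,p), 23.1 kcal/mol at ωB97X-D/def2-SVP and 25.2 kcal/mol at ωB97M-V/def2-TZVP. The blind forecast of 23.0 kcal/mol for the barrier in electronic energy above the separated molecules at ωB97M-V/def2-TZVP//B3LYP-D3(BJ)/def2-SVP in the gas phase came out 2.2 kcal/mol too low.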